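`C=C/[CH:5]=[N+:4](/C)[O-:9].O=C1OC[CH:8]=[CH:7]1>>C=C[C@@H:5]1[N:4](C)[O:9][C@H:8]2COC(=O)[C@@H:7]12`

`C/[CH:5]=[N+:4](/C)[O-:9].O=C1OC[CH:8]=[CH:7]1>>C[C@H:5]1[N:4](C)[O:9][C@@H:8]2COC(=O)[C@H:7]12`

Each of the two reactions drawn here, read from left to right, is a 1,3-dipolar cycloaddition of a nitrone to an alkene.

The single change between the two structures is the group on C5, an atom that acquires a new bond in the reaction: a vinyl group in the vinyl member, a methyl group in the methyl member. Each nitrone has C5 doubly bonded to N4, a methyl group on N4, and O9 singly bonded to N4; N4 bears the formal positive charge and O9 the formal negative charge. The alkene partner, the same molecule in both reactions, is a five-membered unsaturated lactone: its ring holds the carbonyl carbon, the ring oxygen, a methylene carbon and the double bond C7-C8, with C7 attached to the carbonyl carbon and C8 to the methylene carbon. In both members two bonds form, C5-C7 and O9-C8, and no bond breaks as drawn; C5-N4 drops to a single bond, and so does C7-C8. The double bond of the vinyl group stays as drawn in its product. Each product is neutral and bicyclic: a new five-membered isoxazolidine ring of C5, N4, O9, C8 and C7 shares C7-C8 with the lactone ring, and C5, C7 and C8 are stereocentres.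

The numbers compared are electronic energies at B3LYP-D3(BJ)/def2-SVP; two barriers that lie 1.0 kcal/mol or less apart count as too close to call; the geometries come from the gas phase for both media; for either member a barrier is the height above the separated molecules. Each member's transition state is the endo one; the exo paths are not compared here. In the gas phase the calculation gives 7.4 kcal/mol for the vinyl member and 4.9 kcal/mol for the methyl member: the two lie 2.5 kcal/mol apart, and the methyl member has the lower barrier. In a conductor-like polarizable continuum model of acetonitrile one finds a barrier of 12.1 kcal/mol for the vinyl member and of 9.5 kcal/mol for the methyl member, a gap of 2.6 kcal/mol with the methyl member as the lower. With the change of medium the vinyl member's barrier moves by +4.7 kcal/mol and the methyl member's by +4.6 kcal/mol; taken as the methyl member's barrier less the vinyl member's, the gap is -2.5 kcal/mol in the gas phase and -2.6 kcal/mol in the conductor-like model of acetonitrile, a move of 0.1 kcal/mol. Taking the counted pairs of the class together, 348 pairs of 443 reactions, the median size of a barrier's move is 3.1 kcal/mol, that of a gap's move 0.5 kcal/mol; 1.0 kcal/mol or less is the move of eight gaps in ten; the order that is called in the gas phase, in 252 pairs, stands in the conductor-like model of acetonitrile in 222, is turned round in 2 and is too close to call in 28; the class's count takes in this pair too. Where a further pair of the class comes in, what the gap is in the gas phase serves as the estimate in the conductor-like model of acetonitrile, and eight of ten stay within 1.0 kcal/mol of that; a single barrier is another matter: its median move, 3.1 kcal/mol, is at least twice the gap's, 0.5 kcal/mol; what is counted is what the change of medium does to a pair's gap, not the error of the continuum model. This pair's own move of the gap, 0.1 kcal/mol, lies within the 1.0 kcal/mol that covers eight cases of ten; the methyl member has the lower barrier in the gas phase and in the conductor-like model of acetonitrile alike: the order holds.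

How often such an estimate holds was counted on some computed cases of the class; for further cases it may hold less often.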